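At the reacting carbons of `C[c:6]1[n:5][n:10][cH:11][n:1][n:8]1.O=[N+]([O-])/[CH:9]=[CH:3]/C(F)(F)F>>C[C@:6]12[N:5]=[N:10][C@H:11]([N:1]=[N:8]1)[C@H:9]([N+](=O)[O-])[C@H:3]2C(F)(F)F`, a methyl group sits on C6 and a hydrogen on C11 in the azine, while a nitro group sits on C9 and a trifluoromethyl group on C3 in the alkene. As drawn, from left to right, this step is a Diels-Alder reaction of an azine with an alkene. The azine `C[c:6]1[n:5][n:10][cH:11][n:1][n:8]1` is a six-membered ring of two carbons and four nitrogens. Its atoms run C6, N5, N10, C11, N1, N8 around the ring, so C6 and C11 stand opposite each other, and each of these two carbons has a nitrogen on both sides: N5 and N8 at C6, N10 and N1 at C11. The alkene `O=[N+]([O-])/[CH:9]=[CH:3]/C(F)(F)F` carries one hydrogen on each of its two carbons, C9 and C3, and its nitro and trifluoromethyl groups are drawn trans across the double bond. Two carbon-carbon bonds form: C6-C3 forms between the ring carbon with the methyl group and the alkene carbon with the trifluoromethyl group, and C11-C9 forms between the ring carbon with the hydrogen and the alkene carbon with the nitro group. The alkene bond C3-C9 drops to a single bond. The four ring bonds C6-N5, C6-N8, N1-C11 and N10-C11 each drop to a single bond, and N5-N10 and N8-N1 each rise to a double bond. The product `C[C@:6]12[N:5]=[N:10][C@H:11]([N:1]=[N:8]1)[C@H:9]([N+](=O)[O-])[C@H:3]2C(F)(F)F` is bicyclic: C6 and C11 are bridgeheads, linked by three bridges of two atoms each, two of nitrogen and one of carbon. C6 now bears the methyl group, N5, N8 and C3; C11 bears its hydrogen, N10, N1 and C9; C3 bears the trifluoromethyl group and C9 the nitro group, each beside one hydrogen, and all four carbons are drawn as stereocentres. In this class two molecules meet at the saddle point; level, geometries and harmonic frequencies: B3LYP-D3(BJ)/def2-SVP; ideal gases, 298.15 K, 1 atm each; barriers count from the separated molecules. A Gibbs free energy of activation adds to the electronic barrier the changes in zero-point energy, thermal enthalpy and, times minus the temperature, entropy. The barrier goes from 14.0 kcal/mol in electronic energy to 30.5 kcal/mol in free energy: by +16.5 kcal/mol. The entropy term alone comes to +16.0 kcal/mol: at the saddle point two molecules move as one unit, and free motion has turned into vibration. 223 reactions of the class are counted: their median correction is +16.0 kcal/mol, and four of five run from +15.1 kcal/mol to +17.0 kcal/mol; here it lies inside that range. What to try on a further reaction of the class: add 16.0 kcal/mol, allow a margin of 1.0 kcal/mol; at least four cases in five stayed inside that. This reaction's own sum, 30.0 kcal/mol, misses the computed 30.5 kcal/mol by 0.5 kcal/mol: inside the margin.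

How often such an estimate holds was counted on some computed cases of the class; for further cases it may hold less often.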